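Which bonds have to be made and broken in `C[N:6]1[C:2](=[O:9])[C:7](=[O:10])[CH:5]=[C:1]1c1cccnc1>>C/[N:6]=[C:1](\c1cccnc1)[CH:5]=[C:7]=[O:10].[C-:2]#[O+:9]`? As drawn, from left to right, this step is a loss of carbon monoxide from a pyrrole-2,3-dione to an imidoylketene. The reactant `C[N:6]1[C:2](=[O:9])[C:7](=[O:10])[CH:5]=[C:1]1c1cccnc1` is a five-membered ring of one nitrogen and four carbons, with carbonyl groups on two adjacent ring carbons. Its ring atoms run N6, C2, C7, C5, C1. N6 bears a methyl group, C2 bears O9, and C7 bears O10. C5 bears one hydrogen and is double-bonded to C1, and C1 bears a pyridine ring, attached through a carbon one atom removed from the pyridine nitrogen. Two bonds break, N6-C2 and C2-C7, and both of them end at C2. No bond forms between atoms that were apart in the reactant. C2 leaves with O9 as carbon monoxide, `[C-:2]#[O+:9]`, where C2-O9 rises to a triple bond, drawn with a formal negative charge on C2 and a formal positive charge on O9. The other product, `C/[N:6]=[C:1](/[CH:5]=[C:7]=[O:10])c1cccnc1`, is an open chain. In it, N6-C1 rises to a double bond, C5-C1 drops to a single bond, and C7-C5 rises to a double bond. N6 is now an imine nitrogen, and C7 is the central carbon of a ketene, double-bonded to both C5 and O10. The two levels differ in how the energy is computed, not in the structures: the geometries are those of B3LYP-D3(BJ)/def2-SVP; by reaction energy is meant the difference between the separate, relaxed molecules of the two sides; the energies are electronic, in the gas phase. This step's reaction energy reads 41.3 kcal/mol at B3LYP-D3(BJ)/def2-SVP and 30.5 kcal/mol at ωB97M-V/def2-TZVP: a shift of -10.8 kcal/mol. Among the 226 steps counted for this class, shifts run from -11.2 kcal/mol to -9.6 kcal/mol in eight cases of ten, with a median of -10.5 kcal/mol; among those counted, this step lies inside that span. For a further step in this class, the estimate of the reaction energy at ωB97M-V/def2-TZVP is the value at B3LYP-D3(BJ)/def2-SVP less 10.5 kcal/mol; 0.9 kcal/mol is the margin, that span's farthest reach from its median; it is the shift's spread that the margin measures: how near either level comes to the true value is another matter. This step by the rule: 41.3 kcal/mol less 10.5 kcal/mol comes to 30.8 kcal/mol, where ωB97M-V/def2-TZVP gives 30.5 kcal/mol, a gap of 0.3 kcal/mol, inside the margin.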